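The fluoro member: `F[C:8](=[CH2:1])[CH:4]=[O:7].C1CO[CH:2]=[CH:6]C1>>F[C:8]1=[CH:4][O:7][C@H:6]2CCCO[C@H:2]2[CH2:1]1`

The chloro member: `Cl[C:8](=[CH2:1])[CH:4]=[O:7].C1CO[CH:2]=[CH:6]C1>>Cl[C:8]1=[CH:4][O:7][C@H:6]2CCCO[C@H:2]2[CH2:1]1`

As drawn, from left to right, either reaction is a hetero-Diels-Alder reaction of a heterodiene with an alkene.

Same in both: the alkene partner, a six-membered ring holding one oxygen, with the double bond C2-C6 and with C2 attached to the ring oxygen. The skeleton of the heterodiene is shared too: a methylene end C1 double-bonded to C8, C8 single-bonded to the aldehyde carbon C4, and C4 double-bonded to O7. Two bonds form in each reaction, C1-C2 and O7-C6. No bond breaks as drawn. C1-C8, C4-O7 and C2-C6 each drop to a single bond, and C8-C4 rises to a double bond. The one change sits on C8: the fluoro member carries a fluorine there, the chloro member a chlorine. C8 is in neither new bond; it is directly bonded to C1, one end of C1-C2. Each product is a fused bicycle. A new six-membered ring runs through O7, C4, C8, C1, C2 and C6, and it shares C2-C6 with the old ring. Its double bond is C8-C4, with the halogen on C8. O7 sits on C6, the old ring oxygen stays on C2, and both of these carbons are drawn as stereocentres.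

For either member a barrier is the height above the separated molecules; the numbers compared are electronic energies at B3LYP-D3(BJ)/def2-SVP; the geometries come from the gas phase for both media; a gap is called only where it is larger than 1.0 kcal/mol.

In the gas phase the calculation gives 22.9 kcal/mol for the fluoro member and 20.3 kcal/mol for the chloro member; the chloro member's is the lower by 2.6 kcal/mol.

In a conductor-like polarizable continuum model of acetonitrile, the fluoro member has a barrier of 23.4 kcal/mol and the chloro member one of 20.5 kcal/mol; the gap is 2.9 kcal/mol, and the lower barrier is the chloro member's.

Between the gas phase and the conductor-like model of acetonitrile the two barriers move by +0.5 kcal/mol (the fluoro member) and +0.2 kcal/mol (the chloro member); the gap between the two, counted as the chloro member's barrier less the fluoro member's, changes from -2.6 kcal/mol to -2.9 kcal/mol, by 0.3 kcal/mol.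

For the 110 pairs counted in this class, which 138 reactions make up, the median size of a barrier's move is 1.0 kcal/mol, that of a gap's move 0.5 kcal/mol; 1.3 kcal/mol or less holds for eight of ten gaps; where the gap is called in the gas phase, in 65 pairs, the order holds in the conductor-like model of acetonitrile in 63, turns in none and is too close to call in 2; the count holds this pair too.

As for a further pair of this class, the gap in the conductor-like model of acetonitrile is estimated as the gap in the gas phase, plus or minus 1.3 kcal/mol in eight cases of ten; against a gap's 0.5 kcal/mol, a barrier's own median move is 1.0 kcal/mol: twice as much or more; these numbers leave aside how near the continuum model comes to the truth.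

With 0.3 kcal/mol, the move of this pair's gap lies within the 1.3 kcal/mol that eight of ten keep; the chloro member has the lower barrier in the gas phase and in the conductor-like model of acetonitrile alike: the order holds.

How often such an estimate holds was counted on some computed cases of the class; for further cases it may hold less often.

On the same geometries the more reliable ωB97M-V/def2-TZVP gives gas-phase barriers of 30.5 kcal/mol for the fluoro member and 27.5 kcal/mol for the chloro member.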